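`COC(=O)[C:1]1=[C:2](C2OCCO2)[CH2:6][S:3](=O)(=O)[CH2:8]1`

What does "the barrier" of the step below mean, and which number belongs to each meaning?

The bonds at stake are C6-S3 and C8-S3 in `COC(=O)[C:1]1=[C:2](C2OCCO2)[CH2:6][S:3](=O)(=O)[CH2:8]1>>COC(=O)[C:1]([C:2](C1OCCO1)=[CH2:6])=[CH2:8].O=[S:3]=O`. Both break. C6 and C8 end as the methylene ends of an open chain, and S3 leaves with its two oxygen atoms. The reactant carries the ester group on C1 and a second ring, with two oxygen atoms in it, on C2. The sulfur-containing ring of the reactant counts five atoms. As drawn, C2-C1 drops to a single bond. C6-C2 rises to a double bond, and C1-C8 rises to a double bond.

As drawn, from left to right, this step is a cheletropic loss of sulfur dioxide from a 3-sulfolene to a diene.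

Four questions are open. How high does the saddle point stand above the reactant? How does that height move from one kind of energy to the next? From which minimum is it counted? And where does the step end?

A height needs a convention, and what follows is electronic energy at ωB97M-V/def2-TZVP on geometries from B3LYP-D3(BJ)/def2-SVP in the gas phase wherever nothing else is named, with each barrier counted from the reactant at its lowest located minimum. For the saddle point of this step, the calculation gives a barrier in electronic energy above the reactant at its lowest located minimum at ωB97M-V/def2-TZVP//B3LYP-D3(BJ)/def2-SVP in the gas phase that comes to 32.4 kcal/mol.

The next kind of energy includes the zero-point term, and with it the step has a barrier in electronic energy with zero-point energy above the reactant at its lowest located minimum at ωB97M-V/def2-TZVP//B3LYP-D3(BJ)/def2-SVP in the gas phase that comes to 30.3 kcal/mol. Thermal terms come in at the following stage of the ladder, where the step shows a barrier in enthalpy above the reactant at its lowest located minimum at ωB97M-V/def2-TZVP//B3LYP-D3(BJ)/def2-SVP in the gas phase that comes to 30.7 kcal/mol. Passing on to free energy, the step carries a barrier in free energy (harmonic, 1 atm) above the reactant at its lowest located minimum at ωB97M-V/def2-TZVP//B3LYP-D3(BJ)/def2-SVP in the gas phase that comes to 29.7 kcal/mol. Handling the low modes in another way yields a barrier in free energy (low modes after Grimme, 1 atm) above the reactant at its lowest located minimum at ωB97M-V/def2-TZVP//B3LYP-D3(BJ)/def2-SVP in the gas phase that comes to 29.8 kcal/mol.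

The standard state of a free energy for dissolved species is the reference concentration or pressure at which every species is taken to stand. Moving to the concentration reference gives a barrier in free energy (harmonic, 1 M) above the reactant at its lowest located minimum at ωB97M-V/def2-TZVP//B3LYP-D3(BJ)/def2-SVP in the gas phase that comes to 29.7 kcal/mol. With both choices made, the calculation arrives at a barrier in free energy (low modes after Grimme, 1 M) above the reactant at its lowest located minimum at ωB97M-V/def2-TZVP//B3LYP-D3(BJ)/def2-SVP in the gas phase that comes to 29.8 kcal/mol.

Now the starting point of the count. The left side of the reaction holds one molecule, so the count begins from one species and from a pair of partners nowhere. The minimum at the reactant end of the path is a starting point of its own, and from it the step has a barrier in electronic energy above the minimum at the reactant end of the path at ωB97M-V/def2-TZVP//B3LYP-D3(BJ)/def2-SVP in the gas phase that comes to 32.4 kcal/mol.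

Last comes where the step leads. The step has a reaction energy of 11.0 kcal/mol in electronic energy between the minima at the two ends of the path at ωB97M-V/def2-TZVP//B3LYP-D3(BJ)/def2-SVP in the gas phase. The path also shows a reaction energy of -1.0 kcal/mol in electronic energy between the minima at the two ends of the path at B3LYP-D3(BJ)/def2-SVP in the gas phase.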